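How high is the barrier of this step in two kinds of calculation, and what do I allow for on a next step of its class?

Start with what sits on the reacting atoms in the drawing: `C[N+:5](=[CH2:1])[C-:3](C#N)[C:2](C1CCCC1)=[O:6]>>C[N:5]1[CH2:1][O:6][C:2](C2CCCC2)=[C:3]1C#N`. The step drawn here, read from left to right, is a ring closure of an acyl azomethine ylide to a 4-oxazoline.

The reactant is a neutral molecule with two formal charges. N5 carries the positive charge; it bears a methyl group, a double bond to the methylene end C1 and a single bond to C3. C3 carries the negative charge and bears a cyano group. Next to it stands C2, a ketone carbon with a cyclopentyl group on it and O6 as its carbonyl oxygen.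

One bond forms as drawn: C1-O6 is the new bond, joining the methylene end to the carbonyl oxygen. N5-C1 drops to a single bond, C2-O6 drops to a single bond, and C3-C2 rises to a double bond. Both formal charges are gone in the product. It is a five-membered ring of three carbons, one nitrogen and one oxygen, with a carbon-carbon double bond in the ring.

Barriers from the reactant at its lowest located minimum, in electronic energy, in the gas phase, on geometries optimised at B3LYP-D3(BJ)/def2-SVP. This step's barrier is 10.7 kcal/mol at B3LYP-D3(BJ)/def2-SVP and 8.7 kcal/mol at ωB97M-V/def2-TZVP: it moves by -2.0 kcal/mol. The moves of 55 steps computed alike in its class have the median -2.0 kcal/mol; eight of ten moves range from -2.6 kcal/mol to -0.7 kcal/mol: this step lies inside that span. For a next step computed alike, put the ωB97M-V/def2-TZVP barrier at the B3LYP-D3(BJ)/def2-SVP barrier plus the class's median, allowance 1.3 kcal/mol: it held in eight of ten or more of these steps. Left as they are, this step's two barriers are 2.0 kcal/mol apart; adding the median gives 8.7 kcal/mol and leaves 0.0 kcal/mol: within the allowance. This step is itself among the 55 steps counted.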